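For the step `CC(=O)[CH:1]=[N+:2]=[N-:5].CCOC(=O)[C:4]#[CH:6]>>CCOC(=O)[C:4]1=[CH:6][C@@H:1](C(C)=O)[N:2]=[N:5]1`, which bonds change, how far has each come at the transition state, and how high is the barrier?

C1 carries a hydrogen and an acetyl group and is double-bonded to N2, which bears a formal positive charge and is double-bonded to the terminal N5, with its formal negative charge. C4 carries the ethyl ester group and is triple-bonded to C6, which carries a hydrogen. As drawn, from left to right, this step is a 1,3-dipolar cycloaddition of a diazo compound to an alkyne. Partner A is `CC(=O)[CH:1]=[N+:2]=[N-:5]`, which bears C1, N2 and N5, and partner B is `[CH:6]#[C:4]C(=O)OCC`, which bears C4 and C6.

The drawing shows two new bonds, C1-C6 and N5-C4, and these close a ring of five atoms. C1-N2 drops to a single bond, and C6-C4 drops to a double bond. The hydrogen-bearing alkyne carbon thus ends on C1, and the ester-bearing one on N5.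

Two questions follow from the drawing. Does the path pass through an intermediate, and which of the new bonds has come further at the top of the path? The path runs in one stage, through a transition state with a single imaginary frequency of 465i cm-1. The optimised structure has C1-C6 at 2.10 Å and N5-C4 at 2.40 Å at the transition state. Set beside these stand C1-C6 measuring 1.49 Å at the product end of the path and N5-C4 measuring 1.43 Å.

Lengths alone leave the progress of each bond open, and bond orders address it. Here, by bond order is meant the Wiberg bond order in the IAO basis, by charge the IAO charge, at B3LYP-D3(BJ)/def2-SVP. The bond order of C1-C6 at the transition state, 0.37, is larger than that of N5-C4, 0.22. In terms of progress, C1-C6 has made 36% of its change in bond order at the transition state, and N5-C4 has made 20% of its change in bond order. Along the path N5-C4 lags behind C1-C6.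

Where does this place the transition state between reactant and product? On average the two forming bonds stand at 28% of their change in bond order at the transition state, and this is an early transition state.

Which partner gives electrons on the way there? Partner A has given up 0.15 e of charge at the transition state, and partner B has taken up 0.15 e of charge at the transition state.

How high is the barrier? Unless the sentence names something else, read every energy as free energy (harmonic, 1 atm) at M06-2X/def2-TZVP on geometries from B3LYP-D3(BJ)/def2-SVP in the gas phase and every barrier as measured from the separated molecules. The calculation gives a barrier of 27.8 kcal/mol at M06-2X/def2-TZVP//B3LYP-D3(BJ)/def2-SVP in the gas phase, in free energy (harmonic, 1 atm), above the separated molecules.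

What does it cost to bend each partner into shape, and what comes back from their contact? The 18.6 kcal/mol of electronic energy to distort partner A, the 8.6 kcal/mol of electronic energy to distort partner B and the electronic interaction energy of -16.9 kcal/mol between them add up to the barrier of 10.3 kcal/mol in electronic energy above the separated molecules at B3LYP-D3(BJ)/def2-SVP in the gas phase.

Where does the step end? It closes with a -30.3 kcal/mol reaction energy at M06-2X/def2-TZVP//B3LYP-D3(BJ)/def2-SVP in the gas phase, in free energy (harmonic, 1 atm), between the separate, relaxed molecules of the two sides.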